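`COC(=O)[N:5]=[N+:8]=[N-:7].COC(=O)C[C:2]#[CH:1]>>COC(=O)C[c:2]1[n:5](C(=O)OC)[n:8][n:7][cH:1]1`

`COC(=O)[N:5]=[N+:8]=[N-:7].FC(F)[C:2]#[CH:1]>>COC(=O)[n:5]1[n:8][n:7][cH:1][c:2]1C(F)F`

Read from left to right, both reactions drawn here are of one class: each is a 1,3-dipolar cycloaddition of an azide to an alkyne.

One change separates the two drawings: the group on C2 of the alkyne. In the (methoxycarbonyl)methyl member, C2 carries a methylene carbon that leads on to a methyl ester. In the difluoromethyl member, C2 carries a carbon bearing two fluorines and one hydrogen. Either way the group sits directly on a reacting atom. C1 is the alkyne's other carbon, the terminal one, and it keeps its hydrogen in both members.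

The azide is the same molecule in both: a chain of N5, N8 and N7, with a methoxycarbonyl group on N5. Same bond changes in both as well. N5-C2 forms and N7-C1 forms, and no bond is drawn as breaking. Two new bonds, then, and they join the ends of the azide chain to the two alkyne carbons.

Each product has a five-membered triazole ring. Going round it: C2, N5, N8, N7, C1, and back to C2. The methoxycarbonyl group stays on N5, the changed group stays on C2, and those two ring atoms are neighbours. C1 is the ring's carbon with a hydrogen.

Either member's barrier starts from the separated molecules; two barriers that lie 1.0 kcal/mol or less apart count as too close to call; the geometries come from B3LYP-D3(BJ)/def2-SVP for both levels; electronic energy and the gas phase apply to every barrier here.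

At B3LYP-D3(BJ)/def2-SVP the calculation gives 10.2 kcal/mol for the (methoxycarbonyl)methyl member and 12.4 kcal/mol for the difluoromethyl member; the gap is 2.2 kcal/mol, and the lower barrier is the (methoxycarbonyl)methyl member's.

For the (methoxycarbonyl)methyl member the barrier at ωB97M-V/def2-TZVP is 17.6 kcal/mol, for the difluoromethyl member it is 19.3 kcal/mol; the gap is 1.7 kcal/mol, and the lower barrier is the (methoxycarbonyl)methyl member's.

The (methoxycarbonyl)methyl member's barrier moves by +7.4 kcal/mol from B3LYP-D3(BJ)/def2-SVP to ωB97M-V/def2-TZVP, the difluoromethyl member's by +6.9 kcal/mol; the difluoromethyl member's barrier less the (methoxycarbonyl)methyl member's makes a gap of +2.2 kcal/mol before the change and of +1.7 kcal/mol after, a move of 0.5 kcal/mol.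

Across 510 counted pairs of 385 reactions in this class, 6.0 kcal/mol is the median size of a barrier's move and 0.3 kcal/mol that of a gap's; eight of ten gaps move by 0.7 kcal/mol or less; where the gap is called at B3LYP-D3(BJ)/def2-SVP, in 267 pairs, the order holds at ωB97M-V/def2-TZVP in 231, turns in 1 and is too close to call in 35; this pair is among those counted.

When a further pair of the class is taken up, the gap at B3LYP-D3(BJ)/def2-SVP stands for the gap at ωB97M-V/def2-TZVP, give or take 0.7 kcal/mol in eight cases of ten; against a gap's 0.3 kcal/mol, a barrier's own median move is 6.0 kcal/mol: twice as much or more; these numbers are on the change of level alone, not on how true either level is.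

The gap of this pair moves by 0.5 kcal/mol, which lies within the 0.7 kcal/mol that covers eight cases of ten; the pair's order holds: the (methoxycarbonyl)methyl member has the lower barrier at B3LYP-D3(BJ)/def2-SVP and at ωB97M-V/def2-TZVP.

How often such an estimate holds was counted on some computed cases of the class; for further cases it may hold less often.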